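`FC(F)(F)c1ccc([N:1]=[N+:9]=[N-:5])cc1.C=CC[CH:2]=[CH2:4]`

Let's begin with what stays the same in both reactions. The azide `[N-:5]=[N+:9]=[N:1]c1ccc(C(F)(F)F)cc1` is the partner each time, with its trifluoromethyl group on the aryl ring. Its two end nitrogens, N1 and N5, add across a carbon-carbon double bond with the ends C2 and C4. Two bonds form: N1-C4 at the methylene end, and N5-C2. N9 stays between N1 and N5, and a ring of five atoms closes.

What changes? One group, the one on C2. In one reaction the alkene is `C=CC[CH:2]=[CH2:4]`, and C2 carries an allyl group. In the other it is `[CH2:4]=[CH:2]OC(=O)OC`, and C2 carries a methoxycarbonyloxy group, bound through oxygen. So the varied group sits directly on an atom that gains a bond.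

That leaves you with some open questions. How high is the barrier in each member? What happens at C2 itself, and at C4, the other end of the double bond? Where does each step end?

You need a convention for the energies: energies are given in electronic energy at ωB97M-V/def2-TZVP//B3LYP-D3(BJ)/def2-SVP in the gas phase, unless something else is named, and a barrier is counted from the separated molecules. Now the barrier: from the allyl member to the methoxycarbonyloxy member the barrier in electronic energy above the separated molecules at ωB97M-V/def2-TZVP//B3LYP-D3(BJ)/def2-SVP in the gas phase goes up by 2.8 kcal/mol, from 18.5 kcal/mol to 21.3 kcal/mol.

Go next to the transition state of each member. For what comes now, charges are IAO charges and bond orders are Wiberg bond orders in the IAO basis, at B3LYP-D3(BJ)/def2-SVP. As for its position on the path, the transition state is early in both members.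

Start with N5-C2, the new bond at the atom that carries the group. What charge sits on that carbon? The charge on C2 at the transition state of the methoxycarbonyloxy member, 0.04 e, is more positive than that at the transition state of the allyl member, -0.12 e.

Now turn to N1-C4, the new bond at the methylene end. What does that carbon carry? The charge on C4 at the transition state of the methoxycarbonyloxy member, -0.27 e, is more negative than that at the transition state of the allyl member, -0.24 e.

How far have the two new bonds come, what do N1 and N5 carry, and how evenly do the bonds change? Here, the two members are about the same in the mean share of their change in bond order that the two forming bonds have made, the charge on N1, the charge on N5 and the synchronicity, all at the transition state.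

Where does each step end? You reach the ring `C=CC[C@@H:2]1[CH2:4][N:1](c2ccc(C(F)(F)F)cc2)[N:9]=[N:5]1` in one reaction and the ring `COC(=O)O[C@H:2]1[CH2:4][N:1](c2ccc(C(F)(F)F)cc2)[N:9]=[N:5]1` in the other, each with its group still on C2. For these end points, the reaction energy in electronic energy between the separate, relaxed molecules of the two sides at ωB97M-V/def2-TZVP//B3LYP-D3(BJ)/def2-SVP in the gas phase for the allyl member, -34.0 kcal/mol, is lower than that for the methoxycarbonyloxy member, -31.1 kcal/mol.

Lay the two barriers you have met beside one final pair and judge for yourself: the barrier in electronic energy above the separated molecules at B3LYP-D3(BJ)/def2-SVP in the gas phase for the methoxycarbonyloxy member, 15.0 kcal/mol, is higher than that for the allyl member, 11.7 kcal/mol.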